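Look at what sits on each reacting atom in these two molecules, the azide `N#CC[N:2]=[N+:5]=[N-:4]` and the alkene `N#C[C:3](C#N)=[CH2:6]`. On the azide, N2 carries the cyanomethyl group, N5 is the central nitrogen with its formal plus charge, and N4 is the terminal nitrogen with its formal minus charge and no group on it. On the alkene, C3 bears two cyano groups, and C6 is a bare methylene end. So each molecule has two different ends. How many ways can they meet? Two: N2 can bond to C3 and N4 to C6, or N2 can bond to C6 and N4 to C3.

One way is drawn as `N#CC[N:2]=[N+:5]=[N-:4].N#C[C:3](C#N)=[CH2:6]>>N#CC[N:2]1[N:5]=[N:4][CH2:6][C:3]1(C#N)C#N`. You will hear it called the substituted carbon at substituted nitrogen path, and its product is `N#CCN1N=NCC1(C#N)C#N`. The other way, the substituted carbon at terminal nitrogen path, is `N#CC[N:2]=[N+:5]=[N-:4].N#C[C:3](C#N)=[CH2:6]>>N#CC[N:2]1[N:5]=[N:4][C:3](C#N)(C#N)[CH2:6]1`, and its product is `N#CC[N:2]1[CH2:6][C:3](C#N)(C#N)[N:4]=[N:5]1`. On each path two new bonds form, and N2, N5, N4, C6 and C3 end up in a five-membered ring. C3-C6 drops to a single bond, and so does N2-N5.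

Which pairing would you pick from the structures alone? The forecaster pictured electrons flowing from the azide into the empty orbital of the alkene. It reasoned, mistakenly, that N4 would carry the largest share of the donor orbital and that N2 would be the poorer donor; in an azide the substituted nitrogen, here N2, has the larger share and is the better donor. The forecaster expected the accepting orbital to have its largest lobe on C6. The forecaster argued that N4 should therefore pair with C6 and that N2 should close onto C3. The forecaster thought that negative charge building at C3 would be spread over both cyano groups. From its mistaken ranking of the two nitrogens, the forecaster judged that the opposite pairing would be electronically mismatched. The forecaster expected that the substituted carbon at substituted nitrogen path would have the lower barrier and that a definite gap would separate the two paths.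

One convention for everything that comes: unless something else is named, an energy here is an electronic energy at ωB97M-V/def2-TZVP on geometries from B3LYP-D3(BJ)/def2-SVP in the gas phase and a barrier is counted from the separated molecules. Now the order of the two barriers. The blind forecast that the substituted carbon at substituted nitrogen path would have the lower barrier does not hold: the barrier in electronic energy above the separated molecules at ωB97M-V/def2-TZVP//B3LYP-D3(BJ)/def2-SVP in the gas phase on the substituted carbon at substituted nitrogen path, 19.4 kcal/mol, is higher than that on the substituted carbon at terminal nitrogen path, 16.1 kcal/mol. And the size of the separation? The blind forecast of 4.0 kcal/mol for the gap by which the substituted carbon at substituted nitrogen path would lie below the other, both barriers taken in electronic energy above the separated molecules at ωB97M-V/def2-TZVP//B3LYP-D3(BJ)/def2-SVP in the gas phase, came out 7.3 kcal/mol too large.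

Now open up each transition state. For how far a bond has come, a second convention applies: the bond orders are of Wiberg's kind, in the IAO basis, at B3LYP-D3(BJ)/def2-SVP. Take the pair that joins N2 to C3. What do its two forming bonds measure? N4-C6 at the transition state of the substituted carbon at substituted nitrogen path, 1.89 Å, is shorter than N2-C3, 2.23 Å. And in bond order? N4-C6 has covered 51% of the way to its product bond order at the transition state of the substituted carbon at substituted nitrogen path, and N2-C3 has covered 29% of the way to its product bond order.

Turn to the pair that joins N2 to C6, and ask the same two questions. N2-C6 at the transition state of the substituted carbon at terminal nitrogen path, 1.95 Å, is shorter than N4-C3, 2.40 Å. In bond order, N2-C6 has covered 47% of the way to its product bond order at the transition state of the substituted carbon at terminal nitrogen path, and N4-C3 has covered 26% of the way to its product bond order. Where on the path do these saddle points stand? The transition state is early in both paths.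

Set the two paths side by side now. The substituted carbon at terminal nitrogen path is favoured over the substituted carbon at substituted nitrogen path, of the paths computed. In the calculation, the barrier in electronic energy above the separated molecules at ωB97M-V/def2-TZVP//B3LYP-D3(BJ)/def2-SVP in the gas phase of the substituted carbon at substituted nitrogen path lies 3.3 kcal/mol above that of the substituted carbon at terminal nitrogen path. What of the products, the two five-membered rings? The reaction energy in electronic energy between the separate, relaxed molecules of the two sides at ωB97M-V/def2-TZVP//B3LYP-D3(BJ)/def2-SVP in the gas phase on the substituted carbon at substituted nitrogen path, -20.9 kcal/mol, is higher than that on the substituted carbon at terminal nitrogen path, -22.1 kcal/mol. One last pair of barriers remains, for you to hold beside the pair you have already seen. The barrier in electronic energy above the separated molecules at B3LYP-D3(BJ)/def2-SVP in the gas phase on the substituted carbon at substituted nitrogen path, 13.2 kcal/mol, is higher than that on the substituted carbon at terminal nitrogen path, 10.5 kcal/mol.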